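Trust nothing yet but the drawing: `CC[N+:2](=[CH2:9])[O-:3].CCC[C:7]#[C:8]C>>CCC[C:7]1=[C:8](C)[O:3][N:2](CC)[CH2:9]1`. Read it atom by atom, and check each claim against the labels. N2 bears an ethyl group and a formal positive charge. It is bonded to O3, which bears a formal negative charge, and by a double bond to C9, a methylene end. In the other partner, C7 and C8 are joined by a triple bond; C7 bears a propyl chain and C8 a methyl group. Neither of these two carbons bears a hydrogen.

As drawn, from left to right, this step is a 1,3-dipolar cycloaddition of a nitrone to an alkyne.

What must change can also be read off the drawing. Two bonds form: C9-C7 and O3-C8. C9-N2 drops to a single bond. C7-C8 is a triple bond on the left of the arrow and a double bond on the right of it. The ethyl group, the propyl chain and the methyl group all stay where they are. Count the atoms of the drawn product for yourself: it holds a ring of five atoms.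

The drawing carries no numbers, and those have to come from the calculation. For every number from here on, the level is B3LYP-D3(BJ)/def2-SVP in the gas phase, the energies are given in electronic energy and a barrier is counted from the complex of the two partners, unless something else is named. For the bonds, by bond order is meant the Wiberg bond order in the IAO basis, by charge the IAO charge.

Take the two pairs of atoms that have to meet, C9 with C7 and O3 with C8. What separates them near the start of the stretch? In the calculation, at 3% of the stretch of the path in which the bonds change, the electronic energy at B3LYP-D3(BJ)/def2-SVP in the gas phase is 8.7 kcal/mol above the complex of the two partners, with C9-C7 at 2.66 Å (bond order 0.06), O3-C8 at 2.55 Å (0.05).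

C9 and O3 are the two atoms of the one partner that take up the new bonds, with N2 between them.

Where does the transition state lie? In the calculation, 42% of the stretch of the path in which the bonds change lies before the transition state.

How high does it stand? Computed, the climb comes out as a barrier of 17.1 kcal/mol above the complex of the two partners, in electronic energy at B3LYP-D3(BJ)/def2-SVP in the gas phase. Beside it stands a barrier of 20.0 kcal/mol above the complex of the two partners, in electronic energy at ωB97M-V/def2-TZVP//B3LYP-D3(BJ)/def2-SVP in the gas phase.

And how far have the forming bonds come at that point? The calculation has it that at the transition state the two forming bonds stand, on average, at 32% of their change in bond order; under 40% counts as early and over 60% as late, so it is early; the per cent of the stretch measures something else, the place on the way.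

The path has a single stage.

Now return to C9-C7 and O3-C8: what do their lengths and bond orders read near the close of the stretch? In the optimised path, at 99% of the stretch of the path in which the bonds change, the electronic energy at B3LYP-D3(BJ)/def2-SVP in the gas phase is 26.1 kcal/mol below the complex of the two partners, with C9-C7 at 1.55 Å (bond order 0.96), O3-C8 at 1.47 Å (0.95).

From the point at 99% of that stretch the energy has 12.7 kcal/mol yet to fall to the minimum at the product end of the path. The calculation gives a reaction energy of -38.8 kcal/mol between the minima at the two ends of the path, in electronic energy at B3LYP-D3(BJ)/def2-SVP in the gas phase.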